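Student: In `CC[N+:3](=[CH2:6])[O-:2].O=C1OC[CH:8]=[CH:5]1>>CC[N:3]1[CH2:6][C@@H:5]2C(=O)OC[C@@H:8]2[O:2]1`, which bonds change, and how high is the barrier?

Tutor: Take the ring of atoms in which the bonds change: at the saddle point the reacting atoms C6, N3, O2, C8 and C5 form a ring of five atoms. As drawn, from left to right, this step is a 1,3-dipolar cycloaddition of a nitrone to an alkene. The nitrone is `[CH2:6]=[N+:3]([O-:2])CC`. Its C6 is a methylene end, doubly bonded to N3; N3 bears an ethyl group and a formal positive charge, and O2, singly bonded to N3, bears the formal negative charge. The alkene is `O=C1[CH:5]=[CH:8]CO1`, a five-membered cyclic ester whose ring double bond joins C5 and C8. C5 is bonded to the carbonyl carbon of the ester group; C8 is bonded to the ring methylene that leads to the ring oxygen. Each alkene carbon bears one hydrogen. The new bond C6-C5 forms at one end of the alkene, and O2-C8 forms at the other. C6-N3 drops to a single bond, and C5-C8 drops to a single bond. The product holds a new five-membered ring of N3, C6, C5, C8 and O2, with the formal charges gone, and C5 and C8 are now stereocentres.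

Both barriers count from the separated molecules, at B3LYP-D3(BJ)/def2-SVP in the gas phase, with geometries and harmonic frequencies of that level; in this class two molecules meet at the saddle point. The path computed for this step runs through the endo saddle point. To the electronic barrier is added the change in zero-point energy, the energy that a molecule's vibrations keep even at absolute zero. This step's barrier goes from 3.6 kcal/mol in electronic energy to 5.5 kcal/mol with zero-point energy: by +1.9 kcal/mol. Counted over 319 of the class's steps, the correction has a median of +1.6 kcal/mol; the middle four fifths reach from +1.2 kcal/mol to +1.9 kcal/mol; the step told here lies at the upper end of that range. On a further step of the class add 1.6 kcal/mol to the electronic barrier and keep a margin of 0.4 kcal/mol: that held in at least four of five counted steps. Here: 3.6 kcal/mol plus 1.6 kcal/mol makes 5.2 kcal/mol, against 5.5 kcal/mol computed: 0.3 kcal/mol apart, inside the margin.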